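Which bonds change in the step below, and how high is its barrier in two kinds of calculation on one set of geometries?

The reaction as drawn, `[CH3:7][OH:8].COC(=O)C[N:5]=[C:6](C)C>>[CH2:7]=[O:8].COC(=O)C[NH:5][CH:6](C)C`, has a hydroxyl group on C7 of the alcohol and two methyl groups on C6 of the imine. The step drawn here, read from left to right, is an uncatalysed transfer of two hydrogens from an alcohol to an imine.

The alcohol is methanol: C7 carries three hydrogens, one of them H7, and O8 carries H8. The imine has a carbon-nitrogen double bond between C6 and N5. C6 carries no hydrogen as drawn, and neither does N5. The remaining substituent on N5 is a methylene group, and that methylene group carries a methyl ester, which places the ester carbonyl carbon two bonds from N5. No formal charge stands on any atom of the two molecules, and none of the four structures contains a ring.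

At C7, H7-C7 breaks and H7-C6 forms. At O8, O8-H8 breaks and H8-N5 forms. C7-O8 rises to a double bond, and C6-N5 drops to a single bond. Two bonds form and two break, all four of them bonds to hydrogen. No bond forms between a carbon, nitrogen or oxygen atom of one molecule and such an atom of the other, and no bond of the ester group changes.

The products are formaldehyde and a secondary amine. In the amine, C6 now bears the former H7 and forms an isopropyl group on N5, and N5 now bears the former H8.

Counted from the separated molecules: electronic energies, gas phase, geometries from B3LYP-D3(BJ)/def2-SVP throughout. At B3LYP-D3(BJ)/def2-SVP this step's barrier is 16.3 kcal/mol, at B3LYP-D3(BJ)/def2-TZVP 23.9 kcal/mol: a move by +7.6 kcal/mol. That move has a median of +5.8 kcal/mol in its class (76 steps computed alike) and runs from +5.0 kcal/mol to +6.8 kcal/mol in eight of ten: this step lies over the upper end of that span. A next step of this class computed alike: its barrier at B3LYP-D3(BJ)/def2-SVP plus the class's median, give or take 1.0 kcal/mol, is what to expect at B3LYP-D3(BJ)/def2-TZVP: it held in eight of ten or more of these steps. For this step the sum is 22.1 kcal/mol and the barrier at B3LYP-D3(BJ)/def2-TZVP 23.9 kcal/mol: 1.8 kcal/mol apart, outside the allowance; with nothing added the two barriers lie 7.6 kcal/mol apart; this step is one of the 76 steps counted.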